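`CC[CH:8]=[C:3]=O.O=[C:6]=[CH:7]F`

Two bonds have to be made, C8-C6 and C3-C7, and you can read both off the drawing: `CC[CH:8]=[C:3]=O.O=[C:6]=[CH:7]F>>CC[C@H:8]1[C:3](=O)[C@H:7](F)[C:6]1=O`. The step drawn here, read from left to right, is a [2+2] cycloaddition of two ketenes to a cyclobutane-1,3-dione. What are the two molecules on the left? One is ethylketene, where C8 carries the ethyl group and a hydrogen and stands doubly bonded to C3, the carbon that also holds an oxygen. The other is fluoroketene, where C7 carries the fluorine and a hydrogen and stands doubly bonded to C6, again a carbon with an oxygen on it. And what breaks? Neither pair of atoms comes apart: C8-C3 drops to a single bond, and C7-C6 drops to a single bond. What stands on the right? One molecule, built on a four-membered carbon ring. Walk round it and you meet C8, C3, C7 and C6, with carbonyl groups at C3 and C6. As drawn, C8 and C7 are stereocentres. The energies are electronic, in the gas phase; a reaction energy is the difference between the separate, relaxed molecules of the two sides; both levels are run on one set of geometries, from B3LYP-D3(BJ)/def2-SVP. For this step the calculation gives a reaction energy of -36.8 kcal/mol at B3LYP-D3(BJ)/def2-SVP and of -30.6 kcal/mol at B3LYP-D3(BJ)/def2-TZVP: a shift of +6.2 kcal/mol. Within the class, over 52 counted steps, the shift has its median at +6.9 kcal/mol; +6.0 kcal/mol to +8.0 kcal/mol holds eight of ten; not among those counted, this step lies inside that span. For a further step in this class, add 6.9 kcal/mol to the value at B3LYP-D3(BJ)/def2-SVP, and the result estimates its reaction energy at B3LYP-D3(BJ)/def2-TZVP, with a margin of 1.1 kcal/mol, as far as that span reaches from the median; such a margin covers the move from one level to the other and says nothing of the error left at the second. On this step: -36.8 kcal/mol plus 6.9 kcal/mol gives -29.9 kcal/mol, where B3LYP-D3(BJ)/def2-TZVP gives -30.6 kcal/mol, 0.7 kcal/mol away, inside the margin. This step's reaction energy is better taken from ωB97M-V/def2-TZVP, which on the same geometries gives -36.9 kcal/mol.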